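What sits on the atoms that react? The step is drawn as `N#C[C:8]#[N+:1][O-:7].COC(=O)[CH:5]=[C:6](C)C>>COC(=O)[C@@H:5]1[C:8](C#N)=[N:1][O:7][C:6]1(C)C`. In that drawing C8 carries the cyano group and is bound to N1, which carries O7. C5 carries the ester group and C6 carries two methyl groups, and a double bond joins those two carbons.

As drawn, from left to right, this step is a 1,3-dipolar cycloaddition of a nitrile oxide to an alkene. Partner A is `N#C[C:8]#[N+:1][O-:7]`, which bears N1, O7 and C8, and partner B is `COC(=O)[CH:5]=[C:6](C)C`, which bears C5 and C6.

What has to change? Two bonds form, C8-C5 and O7-C6, and in the product they close a ring of five atoms. C5-C6 drops to a single bond, and N1-C8 drops from a triple to a double bond. The bond orders are of Wiberg's kind, in the IAO basis and the charges are IAO charges, at B3LYP-D3(BJ)/def2-SVP.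

What could be foreseen from the structures alone? The forecaster reasoned that the cyano group would lower the frontier orbital energies of partner A. It reasoned that the ester group would make partner B a good acceptor. The forecaster mistakenly concluded that the two partners should then be matched, when two electron-poor partners are in fact mismatched, and it expected that supposed match to set the height of the barrier. The forecaster expected C8-C5 to be further along than O7-C6 at the transition state. The forecaster argued that the two methyl groups on C6 and an electronic preference for the carbon-carbon bond would bring this about. The forecaster guessed a distance for each forming bond to match, with the carbon-oxygen distance the longer of the two.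

So what does the saddle point look like? The optimised structure has C8-C5 at 2.24 Å and O7-C6 at 2.35 Å at the transition state. The forecast of 2.20 Å for C8-C5 came out 0.04 Å too short, which counts as a hit. The forecast of 2.50 Å for O7-C6 came out 0.15 Å too long, which counts as a hit. For scale, the finished ring has C8-C5 measuring 1.51 Å at the product end of the path and O7-C6 measuring 1.48 Å.

What of C5-C6 and N1-O7, whose computed order goes down along the path? The saddle point carries a bond order of 1.51 for C5-C6 at the transition state and a bond order of 1.46 for N1-O7.

Where does that place this point on the path? The two forming bonds have made 25% of their change in bond order on average, and the transition state is early. The blind forecast that C8-C5 would be further along than O7-C6 at the transition state has the numbers leaning in its favour: the distances put C8-C5 ahead, though it does not lead by enough on every measure for a firm call.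

Height is the next question, and it needs a convention: unless something else is named, an energy here is an electronic energy with zero-point energy at ωB97X-D/def2-TZVP on geometries from B3LYP-D3(BJ)/def2-SVP in the gas phase, and a barrier is counted from the complex of the two partners. How high is the climb, then? It comes out as a barrier in electronic energy with zero-point energy above the complex of the two partners at ωB97X-D/def2-TZVP//B3LYP-D3(BJ)/def2-SVP in the gas phase that comes to 19.0 kcal/mol. The blind forecast of 12.0 kcal/mol for the barrier in electronic energy with zero-point energy above the complex of the two partners at ωB97X-D/def2-TZVP//B3LYP-D3(BJ)/def2-SVP in the gas phase came out 7.0 kcal/mol too low.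

What does it cost to bend each partner into shape? Here the electronic distortion energy of partner A at B3LYP-D3(BJ)/def2-SVP in the gas phase, 20.5 kcal/mol, is larger than that of partner B, 5.2 kcal/mol. And how does that cost stand against what the partners gain from each other? The 20.5 kcal/mol of electronic energy to distort partner A, the 5.2 kcal/mol of electronic energy to distort partner B and the electronic interaction energy of -17.5 kcal/mol between them add up to the barrier of 8.2 kcal/mol in electronic energy above the separated molecules at B3LYP-D3(BJ)/def2-SVP in the gas phase.

Where does the step end? The path closes with a -37.5 kcal/mol reaction energy in electronic energy with zero-point energy between the minima at the two ends of the path at ωB97X-D/def2-TZVP//B3LYP-D3(BJ)/def2-SVP in the gas phase.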